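The forecaster's first thought went to a five-membered ring that should open. The reaction as drawn is `COC(=O)[C:2]1=[C:9](c2ccccc2F)[O:6][C:1](=[O:5])[C:3]1=[O:7]>>COC(=O)[C:2]([C:9](c1ccccc1F)=[O:6])=[C:3]=[O:7].[C-:1]#[O+:5]`. As drawn, from left to right, this step is a loss of carbon monoxide from a furan-2,3-dione to an alpha-oxoketene. The ring of the reactant runs through C2, C9, O6, C1 and C3, with a double bond between C2 and C9. C1 carries O5 and C3 carries O7, and these two carbonyl carbons are neighbours. C2 bears the methyl ester group, and C9 bears the fluorophenyl group. On the right of the arrow, O6-C1 and C1-C3 are gone, and C1 has left the ring with O5 as carbon monoxide. O6-C9 rises to a double bond, C2-C9 drops to a single bond, C3-C2 rises to a double bond, and C1-O5 rises to a triple bond. The ketene ends in O7, and the ketone stands at C9.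

The forecaster reasoned that the two breaking bonds were not equivalent. The forecaster judged the bond between the two carbonyl carbons to be the weaker one; it expected C1-C3 to be substantially broken at the transition state. The forecaster thought O6-C1 stronger and shorter as an ester-type bond, and it expected that bond to be elongated to a lesser degree. It reasoned that O6 would already begin to donate into what it mistook for a forming carbonyl at C1, which should hold that bond back; in fact C1 is a carbonyl carbon from the start, and the new carbonyl forms at C9. For the barrier, the forecaster argued that the ester group and the fluorophenyl group should stabilise the forming ketene and ketone, and that this should lower the climb. The forecaster pictured one bond largely broken and the other partly broken, with the ketene only beginning to form; it concluded that the transition state should be central.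

Now the climb itself. Energies are given in enthalpy at PBE0-D3(BJ)/def2-SVP//B3LYP-D3(BJ)/def2-SVP in the gas phase, unless something else is named, and a barrier is counted from the reactant at its lowest located minimum. Keeping the structures of the saddle point and of the minima on both sides as B3LYP-D3(BJ)/def2-SVP gave them, the barrier in enthalpy above the reactant at its lowest located minimum in the gas phase is 26.1 kcal/mol at B3LYP-D3(BJ)/def2-SVP, 25.0 kcal/mol at B3LYP-D3(BJ)/6-31G(d), 27.7 kcal/mol at M06-2X/6-31G(d), 26.0 kcal/mol at M06-2X/def2-TZVP and 32.4 kcal/mol at PBE0-D3(BJ)/def2-SVP. The blind forecast of 29.0 kcal/mol for the barrier in enthalpy above the reactant at its lowest located minimum at PBE0-D3(BJ)/def2-SVP//B3LYP-D3(BJ)/def2-SVP in the gas phase came out 3.4 kcal/mol too low. Between the two sides of the arrow stands a 24.6 kcal/mol reaction energy in enthalpy between the separate, relaxed molecules of the two sides at PBE0-D3(BJ)/def2-SVP//B3LYP-D3(BJ)/def2-SVP in the gas phase. Two continuum media enter next. Going from the gas phase to the SMD (solvation model based on density) continuum model of toluene at B3LYP-D3(BJ)/def2-SVP, in electronic energy, raises the barrier, counted from the reactant at its lowest located minimum, by 2.9 kcal/mol. Going from the gas phase to the SMD (solvation model based on density) continuum model of acetonitrile at B3LYP-D3(BJ)/def2-SVP, in electronic energy, raises the barrier, counted from the reactant at its lowest located minimum, by 4.4 kcal/mol.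

The geometry of the two breaking bonds comes next. The calculation starts the ring from O6-C1 measuring 1.39 Å at the reactant end of the path and C1-C3 measuring 1.55 Å. Next comes O6-C1 measuring 2.07 Å at the transition state; the forecast of 1.75 Å for O6-C1 came out 0.32 Å too short. Then comes C1-C3 measuring 2.08 Å. The forecast of 2.05 Å for C1-C3 came out 0.03 Å too short, which counts as a hit.

How far have the bonds come at this point on the path? By bond order is meant the Wiberg bond order in the IAO basis, by charge the IAO charge, at B3LYP-D3(BJ)/def2-SVP. The two breaking bonds carry a bond order of 0.24 for O6-C1 at the transition state and a bond order of 0.36 for C1-C3. Around them the ring shows a bond order of 1.60 for O6-C9, a bond order of 1.37 for C3-C2 and a bond order of 1.14 for C2-C9. The carbonyl groups carry a bond order of 2.40 for C1-O5 and a bond order of 1.99 for C3-O7. The ring carbon that departs carries 0.47 e on C1 at the reactant end of the path and then 0.27 e on C1 at the transition state. The ring oxygen carries -0.31 e on O6 at the reactant end of the path and then -0.40 e on O6 at the transition state. The carbon that stays bound to C2 carries 0.30 e on C3 at the reactant end of the path and then 0.44 e on C3 at the transition state. Counted over the path, O6-C1 has made 76% of its change in bond order, and C1-C3 has made 59% of its change in bond order. At the transition state, C1-C3 is less advanced than O6-C1, and along the path O6-C1 changes before C1-C3. The path has a single stage. On average the two breaking bonds stand at 68% of their change in bond order at the transition state. The blind forecast that the transition state would be central does not hold: the saddle point is late. For steps of this kind the more reliable ωB97M-V/def2-TZVP puts the reaction energy about 16 kcal/mol lower than PBE0-D3(BJ)/def2-SVP does, which would make it about +9 kcal/mol in enthalpy for this step.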